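Let me read the molecule before anything else. The starting structure is `CCC/C(C)=[C:2]1\[CH2:8][C:1](=O)[O:3]1`. It holds a four-membered ring. C1 is a carbonyl carbon, and it is bonded to the ring oxygen O3. O3 goes on to C2. C2 bears an exocyclic double bond to a carbon that carries a methyl group and a propyl group. C8 is a plain methylene, and it closes the ring between C2 and C1. So the ring is a lactone, and C2 is an alkene carbon as well as the carbon on O3.

I see two ways to take this ring apart. Each breaks two opposite ring bonds. One is the loss of carbon dioxide: `CCC/C(C)=[C:2]1\[CH2:8][C:1](=O)[O:3]1>>CCCC(C)=[C:2]=[CH2:8].O=[C:1]=[O:3]`. I read it off. C8-C1 breaks and O3-C2 breaks. C1 departs with both its oxygens as `O=[C:1]=[O:3]`, and C1-O3 rises to a double bond. C8 stays on C2, and C8-C2 rises to a double bond, giving `C=C=C(C)CCC`. The other is the loss of a ketene: `CCC/C(C)=[C:2]1\[CH2:8][C:1](=O)[O:3]1>>CCCC(C)=[C:2]=[O:3].O=[C:1]=[CH2:8]`. Here C8-C2 breaks and C1-O3 breaks. O3 stays on C2, and O3-C2 rises to a double bond, giving `CCCC(C)=C=O`. C8 stays on C1, and C8-C1 rises to a double bond, giving `C=C=O`. The same ring is at stake on both paths. They differ in which opposite pair goes.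

Now a blind forecast, made from the structures alone. The forecaster reasoned that the ketene path would run the ring's formation from two ketenes backwards. It thought that the ring oxygen would donate into C2 while C8-C2 broke. The forecaster judged that the acyl bond C1-O3 would be weak. The forecaster argued that the carbon dioxide path would have to break a strong vinylic bond at O3-C2. It reasoned that forcing C2 into a cumulated centre would cost more at the transition state than the acyl cleavage. The forecaster thought that lost conjugation would offset the stability of carbon dioxide. The forecaster expected that the ketene path would have the lower barrier. It guessed a size for the gap as well.

What follows is electronic energy at ωB97M-V/def2-TZVP on geometries from B3LYP-D3(BJ)/def2-SVP in the gas phase wherever nothing else is named, with each barrier counted from the reactant at its lowest located minimum. Now the order of the two barriers. The blind forecast that the loss of a ketene path would have the lower barrier does not hold: the barrier in electronic energy above the reactant at its lowest located minimum at ωB97M-V/def2-TZVP//B3LYP-D3(BJ)/def2-SVP in the gas phase on the loss of a ketene path, 54.8 kcal/mol, is higher than that on the loss of carbon dioxide path, 48.6 kcal/mol. The blind forecast of 8.0 kcal/mol for the gap by which the loss of a ketene path would lie below the other, both barriers taken in electronic energy above the reactant at its lowest located minimum at ωB97M-V/def2-TZVP//B3LYP-D3(BJ)/def2-SVP in the gas phase, came out 14.2 kcal/mol too large.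

I fix the gap from the calculation: the barrier in electronic energy above the reactant at its lowest located minimum at ωB97M-V/def2-TZVP//B3LYP-D3(BJ)/def2-SVP in the gas phase of the loss of a ketene path lies 6.2 kcal/mol above that of the loss of carbon dioxide path. The loss of carbon dioxide path is favoured over the loss of a ketene path, of the paths computed.

I want the ends of the two paths next. The reaction energy in electronic energy between the separate, relaxed molecules of the two sides at ωB97M-V/def2-TZVP//B3LYP-D3(BJ)/def2-SVP in the gas phase on the loss of a ketene path, 31.5 kcal/mol, is higher than that on the loss of carbon dioxide path, 2.2 kcal/mol. A second pair of barriers sits beside the first. The barrier in electronic energy above the reactant at its lowest located minimum at B3LYP-D3(BJ)/def2-SVP in the gas phase on the loss of carbon dioxide path, 45.1 kcal/mol, is lower than that on the loss of a ketene path, 52.0 kcal/mol.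

Now into the transition states. By bond order is meant the Wiberg bond order in the IAO basis, by charge the IAO charge, at B3LYP-D3(BJ)/def2-SVP. I take the carbon dioxide path and ask how far each breaking bond has gone. C8-C1 has covered 41% of the way to its product bond order at the transition state of the loss of carbon dioxide path, and O3-C2 has covered 81% of the way to its product bond order. Which of the pair is out in front? At the transition state of the loss of carbon dioxide path, O3-C2 is further along than C8-C1. And where does this saddle point sit along the path? The transition state of the loss of carbon dioxide path is late.

I repeat this for the ketene path, bond by bond. C8-C2 has covered 27% of the way to its product bond order at the transition state of the loss of a ketene path, and C1-O3 has covered 86% of the way to its product bond order. Again, which of the pair? At the transition state of the loss of a ketene path, C1-O3 is further along than C8-C2. And the position of this saddle point? The transition state of the loss of a ketene path is central.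

Bonds done, I go to the charges, atom by atom, and keep the two paths side by side. C1 is the carbon that carries the carbonyl oxygen. The charge on C1 at the transition state of the loss of a ketene path, 0.53 e, is more negative than that at the transition state of the loss of carbon dioxide path, 0.59 e. C2 is the carbon with the exocyclic double bond. The charge on C2 at the transition state of the loss of a ketene path, 0.26 e, is more positive than that at the transition state of the loss of carbon dioxide path, 0.20 e. O3 is the ring oxygen. The charge on O3 at the transition state of the loss of carbon dioxide path, -0.52 e, is more positive than that at the transition state of the loss of a ketene path, -0.55 e. C8 is the methylene carbon. The charge on C8 at the transition state of the loss of carbon dioxide path, -0.40 e, is more negative than that at the transition state of the loss of a ketene path, -0.34 e.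

Does the charge on C8 at the transition state go along with the barrier?

In this pair the lower barrier in electronic energy above the reactant at its lowest located minimum at ωB97M-V/def2-TZVP//B3LYP-D3(BJ)/def2-SVP in the gas phase goes with the more negative charge on C8 at the transition state.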